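`CCC(=O)/[CH:9]=[CH:3]\C.C1CC1[C:6](=[O:7])[O:10][OH:8]>>CCC(=O)[C@H:9]1[C@@H:3](C)[O:8]1.C1CC1[C:6]([OH:7])=[O:10]`

`C/[CH:3]=[CH:9]\CO.C1CC1[C:6](=[O:7])[O:10][OH:8]>>C[C@H:3]1[C@@H:9](CO)[O:8]1.C1CC1[C:6]([OH:7])=[O:10]`

The two reactions drawn here belong to one class: read from left to right, each is an epoxidation of an alkene by a peracid (the Prilezhaev reaction).

The peracid is the same in both reactions: a cyclopropyl ring is bonded to the carbonyl carbon C6, which carries the carbonyl oxygen O7 and the peroxy oxygen O10, and O10 is bonded to O8, which bears H8. The alkene has the double bond C3-C9 in both, with a methyl group on C3. The bond changes are common to the propanoyl member and the hydroxymethyl member. The alkene takes up O8: C3-O8 and C9-O8 form, and C3-C9 drops to a single bond. On the peracid, O8-O10 and O8-H8 break, H8-O7 forms, C6-O7 drops to a single bond and O10-C6 rises to a double bond. The one group that is changed sits on C9, an atom that forms a new bond to O8. In the propanoyl member, C9 carries the carbonyl carbon of a propanoyl group; in the hydroxymethyl member, it carries a methylene carbon bearing a hydroxyl group. Each reaction gives an epoxide whose ring holds C3, C9 and O8, with the methyl group on C3 and the varied group on C9, and cyclopropanecarboxylic acid, in which the former H8 stands on O7.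

Gaps of 1.0 kcal/mol or less are left uncalled; the two barriers have the same kind of zero: the separated molecules; each structure is the one optimised at B3LYP-D3(BJ)/def2-SVP, whatever the level of its energy; the kind of energy and the medium stay the same throughout: electronic energy, in the gas phase. At B3LYP-D3(BJ)/def2-SVP the calculation gives 13.1 kcal/mol for the propanoyl member and 4.0 kcal/mol for the hydroxymethyl member, a gap of 9.1 kcal/mol with the hydroxymethyl member as the lower. The propanoyl member comes to a barrier of 25.7 kcal/mol at ωB97M-V/def2-TZVP, the hydroxymethyl member to one of 17.7 kcal/mol; the gap is 8.0 kcal/mol, and the lower barrier is the hydroxymethyl member's. With the change of level the propanoyl member's barrier moves by +12.6 kcal/mol and the hydroxymethyl member's by +13.7 kcal/mol; taken as the hydroxymethyl member's barrier less the propanoyl member's, the gap is -9.1 kcal/mol at B3LYP-D3(BJ)/def2-SVP and -8.0 kcal/mol at ωB97M-V/def2-TZVP, a move of 1.1 kcal/mol. Taking the counted pairs of the class together, 734 pairs of 482 reactions, a single barrier moves by a median of 11.6 kcal/mol, the gap of a pair by a median of 0.7 kcal/mol, signs left aside; eight of ten gaps stay within 1.3 kcal/mol; where the gap is called at B3LYP-D3(BJ)/def2-SVP, in 534 pairs, the order holds at ωB97M-V/def2-TZVP in 496, turns in 2 and is too close to call in 36; this pair is among those counted. If a further pair of this class is in question, take the gap at B3LYP-D3(BJ)/def2-SVP as the estimate of the gap at ωB97M-V/def2-TZVP, usually to within 1.3 kcal/mol; against a gap's 0.7 kcal/mol, a barrier's own median move is 11.6 kcal/mol: twice as much or more; the 1.3 kcal/mol comes from the spread of the gaps' moves and says nothing of the error of either level. With 1.1 kcal/mol, the move of this pair's gap lies within the allowance of 1.3 kcal/mol; and the order stands: the lower barrier is the hydroxymethyl member's at B3LYP-D3(BJ)/def2-SVP and at ωB97M-V/def2-TZVP.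

How often such an estimate holds was counted on some computed cases of the class; for further cases it may hold less often.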